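`CC(=O)[N-:2]/[N+:6](C)=[N:3]/C(F)F.C[CH:8]=[CH2:7]`

The bonds N3-C8 and N2-C7 have to form in `CC(=O)[N-:2]/[N+:6](C)=[N:3]/C(F)F.C[CH:8]=[CH2:7]>>CC(=O)[N:2]1[N:6](C)[N:3](C(F)F)[C@@H:8](C)[CH2:7]1`. N3-N6 drops to a single bond, and C8-C7 drops to a single bond. The drawing shows no bond that breaks. In the reactant, N2 carries the acetyl group and the formal negative charge, N6 carries a methyl group and the formal positive charge, and N3 carries the difluoromethyl group. On the alkene, C8 bears a methyl group and C7 is the methylene end. The product contains a ring of five atoms: N2, N6, N3, C8 and C7. The step drawn here, read from left to right, is a 1,3-dipolar cycloaddition of an azimine to an alkene. The transition state is endo, with the methyl group on the alkene as the reference group, and its reacting atoms form a ring of five atoms. How high is the climb to this one saddle point? What number stands for it once zero-point energy, enthalpy, free energy, the treatment of low modes and the standard state come in? Unless the sentence names something else, read every energy as electronic energy at ωB97M-V/def2-TZVP on geometries from B3LYP-D3(BJ)/def2-SVP in the gas phase and every barrier as measured from the separated molecules. On that footing, the calculation gives a barrier of 14.8 kcal/mol at ωB97M-V/def2-TZVP//B3LYP-D3(BJ)/def2-SVP in the gas phase, in electronic energy, above the separated molecules. Zero-point energy brings the step to a barrier of 16.5 kcal/mol at ωB97M-V/def2-TZVP//B3LYP-D3(BJ)/def2-SVP in the gas phase, in electronic energy with zero-point energy, above the separated molecules. Enthalpy is the next kind of energy, and the step then has a barrier of 15.7 kcal/mol at ωB97M-V/def2-TZVP//B3LYP-D3(BJ)/def2-SVP in the gas phase, in enthalpy, above the separated molecules. The free energy of activation is the free-energy difference between the transition state and the reactants at a given temperature and standard state, the quantity that enters a rate constant. For this step it comes out as a barrier of 29.7 kcal/mol at ωB97M-V/def2-TZVP//B3LYP-D3(BJ)/def2-SVP in the gas phase, in free energy (harmonic, 1 atm), above the separated molecules. The barrier, counted from the separated molecules, rises by 14.9 kcal/mol when free energy (harmonic, 1 atm) takes the place of electronic energy at B3LYP-D3(BJ)/def2-SVP in the gas phase. A different treatment of the low modes gives a barrier of 29.8 kcal/mol at ωB97M-V/def2-TZVP//B3LYP-D3(BJ)/def2-SVP in the gas phase, in free energy (low modes after Grimme, 1 atm), above the separated molecules. A change of standard state leads to a barrier of 27.8 kcal/mol at ωB97M-V/def2-TZVP//B3LYP-D3(BJ)/def2-SVP in the gas phase, in free energy (harmonic, 1 M), above the separated molecules and to a barrier of 27.9 kcal/mol at ωB97M-V/def2-TZVP//B3LYP-D3(BJ)/def2-SVP in the gas phase, in free energy (low modes after Grimme, 1 M), above the separated molecules. The step has a reaction energy of -46.9 kcal/mol at ωB97M-V/def2-TZVP//B3LYP-D3(BJ)/def2-SVP in the gas phase, in electronic energy, between the minima at the two ends of the path. Its path also shows a reaction energy of -41.3 kcal/mol at B3LYP-D3(BJ)/def2-SVP in the gas phase, in electronic energy, between the minima at the two ends of the path.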